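`N#C[C:2]1=[CH:6][CH:9]=[CH:1]CC1.N#C[C:3]#[C:4]C#N>>N#C[C@@:2]12CC[C@@H:1]([CH:9]=[CH:6]1)[C:4](C#N)=[C:3]2C#N`

`Cl[C:2]1=[CH:6][CH:9]=[CH:1]CC1.N#C[C:3]#[C:4]C#N>>N#C[C:3]1=[C:4](C#N)[C@@H:1]2CC[C@@:2]1(Cl)[CH:6]=[CH:9]2`

Taken from left to right as drawn, each of the two reactions is a Diels-Alder reaction with an alkyne as the dienophile.

Same in both: the partner with the triple bond, `N#C[C:3]#[C:4]C#N`, an alkyne C3-C4 with a cyano group on each of those two carbons, and the ring skeleton it meets. On the left-hand side that ring has six atoms: C2, C6, C9 and C1 in a row, double bonds at C2-C6 and C9-C1, and two methylene carbons closing the ring from C1 back to C2. The right-hand side of each reaction is one bicyclic molecule: C1 and C2 are bridgeheads, linked by three bridges, namely the two methylene carbons, C6 and C9, and C3 and C4. New on the right are C2-C3 and C1-C4, two bonds that form; none breaks. C2-C6 and C9-C1 each drop to a single bond, C6-C9 rises to a double bond, and C3-C4 drops from a triple to a double bond. The one changed group sits on C2: the cyano group in the cyano member, the chloro group in the chloro member. It stands directly on an atom whose bonds change, on both sides: on the left on a ring alkene carbon, on the right on a bridgehead joined to C3. C1, the ring atom of the second new bond, is three bonds from C2 along C6 and C9.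

Reactants and products keep their gas-phase structures, and the solvent model is applied to these in a single-point calculation; one definition serves both members: right-hand side less left-hand side, taken between the separate, relaxed molecules of the two sides; the four reaction energies are electronic energies, computed at B3LYP-D3(BJ)/def2-SVP; which member has the lower, that is the more negative, reaction energy is said only for differences above 1.0 kcal/mol.

In the gas phase the cyano member shows a reaction energy of -45.3 kcal/mol, the chloro member one of -51.1 kcal/mol: a difference of 5.8 kcal/mol, and the chloro member lies lower.

Taken in a conductor-like polarizable continuum model of toluene, the reaction energy is -46.9 kcal/mol in the cyano member's case and -53.0 kcal/mol in the chloro member's; the two differ by 6.1 kcal/mol, with the chloro member the lower.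

Run the chloro member's reaction forwards and the cyano member's backwards, on paper: the energy of that exchange is the chloro member's reaction energy less the cyano member's.

The step from the gas phase to the conductor-like model of toluene changes the reaction energy of the cyano member by -1.6 kcal/mol and that of the chloro member by -1.9 kcal/mol; the difference reads -5.8 kcal/mol in the gas phase and -6.1 kcal/mol in the conductor-like model of toluene and so changes by 0.3 kcal/mol.

Within the class (112 counted pairs from 157 reactions), 0.2 kcal/mol is the median size of a difference's change, 0.5 kcal/mol that of a reaction energy's shift; in eight pairs out of ten the change is 0.4 kcal/mol or less; 92 pairs can be ranked in the gas phase, and in the conductor-like model of toluene the ranking is unchanged in 87, reversed in none and lost, as too close, in 5; the pairs counted for the class include this pair.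

If a pair is a new one of this class, take the difference as it stands in the gas phase and use that value in the conductor-like model of toluene: eight pairs out of ten stay within 0.4 kcal/mol; the ranking is kept in 87 of 92 ranked pairs; a difference changes by 0.2 kcal/mol in the median, a reaction energy on its own shifts by 0.5 kcal/mol: at least twice as much; the counts compare one setting with the other and give no verdict on the continuum model.

This pair's own difference changes by 0.3 kcal/mol between the two settings, within the rule's 0.4 kcal/mol; the ranking is the same both times: the chloro member lies lower in the gas phase and in the conductor-like model of toluene.

How often such an estimate holds was counted on some computed cases of the class; for further cases it may hold less often.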